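The step as drawn is `O=C1O[CH2:8][C@@H:3]1[OH:4]>>O=C(O[CH3:8])[CH:3]=[O:4]`. On the left stands a four-membered ring made of a carbonyl carbon, a ring oxygen, C8 and C3. C3 carries the hydroxyl group O4-H4 and a hydrogen of its own, and it is bonded to the carbonyl carbon. C8 is a methylene carbon bonded to the ring oxygen. C3 and C8 are joined by the ring bond C3-C8. On the right the ring has gone: C8 is a methyl group on the ester oxygen, and C3 is the carbon of an aldehyde group, still attached to the ester carbonyl carbon.

Which bonds have to change? Comparing the two sides, H4 has moved from O4 to C8. Two bonds break, O4-H4 and C3-C8, and one forms, C8-H4, while O4-C3 rises to a double bond. The ester carbonyl group and the link from the ring oxygen to C8 stay as they are drawn.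

What should such a step cost? The forecaster reasoned that a four-centre hydrogen transfer would be expensive. It argued that the hydrogen would have to bridge two atoms with poor orbital overlap. It thought that opening the ring would make stretching C3-C8 comparatively cheap. It concluded that the poor geometry would still keep the step expensive, even with a substantial driving force.

In what sequence should the bonds move? The forecaster reasoned that O4 would stabilise positive character at C3 as C3-C8 lengthened. It reasoned that C8 would take on carbanion-like character and then pull H4 off O4. To the forecaster, C3-C8 should therefore change before C8-H4.

How should the path be shaped? The forecaster expected a single transition state and one continuous stage, with no intermediate. It pictured that transition state roughly midway along the path.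

How high is the top of the climb? Unless something else is named, an energy here is an electronic energy at B3LYP-D3(BJ)/def2-SVP in the gas phase, and a barrier is counted from the minimum at the reactant end of the path. Charges are IAO charges and bond orders are Wiberg bond orders in the IAO basis. At the top, the distances to read are those of the two bonds that break and of the one that forms. At 37% of the stretch of the path in which the bonds change the electronic energy at B3LYP-D3(BJ)/def2-SVP in the gas phase is 83.8 kcal/mol above the minimum at the reactant end of the path, with C8-H4 at 1.50 Å (bond order 0.22), O4-H4 at 1.32 Å (0.25), C3-C8 at 1.95 Å (0.43). The climb comes out as a barrier of 83.8 kcal/mol in electronic energy above the minimum at the reactant end of the path at B3LYP-D3(BJ)/def2-SVP in the gas phase. Beside it stands a barrier of 86.1 kcal/mol in electronic energy above the minimum at the reactant end of the path at ωB97M-V/def2-TZVP//B3LYP-D3(BJ)/def2-SVP in the gas phase. The blind forecast of 65.0 kcal/mol for the barrier in electronic energy above the minimum at the reactant end of the path at B3LYP-D3(BJ)/def2-SVP in the gas phase lies 18.8 kcal/mol under the calculated value.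

Where on the path does this saddle point stand? The transition state lies at 37% of the stretch of the path in which the bonds change. The blind forecast that the transition state would be central holds: judged by how far the bond changes have come, the transition state is central.

Do the bonds change together or one after the other? On the oxygen that gives up the hydrogen, O4-H4 is half changed at 29% of the stretch of the path in which the bonds change. In the ring, C3-C8 is half changed at 34% of that stretch. On the carbon that receives the hydrogen, C8-H4 is half changed at 50% of that stretch. The saddle point itself can be read the same way: at the transition state, O4-H4 is further along than C8-H4, and C3-C8 is further along than C8-H4 at the transition state. Now the sequence. The blind forecast that C3-C8 would change before C8-H4 along the path has the numbers leaning in its favour: they put C3-C8 ahead, though not by enough on every measure for a firm call. The forecast that the path would run in one stage holds: along the path the bonds change in one stage.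

Where do the same three bonds stand on the far side of the barrier? The hydrogen and the two ring carbons are again the atoms to read. At 95% of the stretch of the path in which the bonds change the electronic energy at B3LYP-D3(BJ)/def2-SVP in the gas phase is 31.0 kcal/mol above the minimum at the reactant end of the path, with C8-H4 at 1.08 Å (bond order 0.84), O4-H4 at 1.88 Å (0.00), C3-C8 at 2.19 Å (0.05). At 95% of that stretch the path is not yet at its end: the energy there lies 33.9 kcal/mol above the minimum at the product end of the path. The whole step has a reaction energy of -2.9 kcal/mol in electronic energy between the minima at the two ends of the path at B3LYP-D3(BJ)/def2-SVP in the gas phase. B3LYP-D3(BJ)/def2-SVP puts this step's reaction energy too low: on the same geometries ωB97M-V/def2-TZVP gives +2.3 kcal/mol. In electronic energy the path therefore ends above its start, not below.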